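`CC/[CH:2]=[N+:7](/C)[O-:8].CO[CH:5]=[CH2:9]`

We have two new bonds to make on this board, C2-C9 and O8-C5. C2-N7 drops to a single bond, and C9-C5 drops to a single bond. Let us put the whole step up as drawn, with the reacting atoms labelled: `CC/[CH:2]=[N+:7](/C)[O-:8].CO[CH:5]=[CH2:9]>>CC[C@H:2]1[N:7](C)[O:8][C@H:5](OC)[CH2:9]1`. As drawn, from left to right, this step is a 1,3-dipolar cycloaddition of a nitrone to an alkene.

Take the left-hand molecule: `CC/[CH:2]=[N+:7](/C)[O-:8]`. C2 carries an ethyl group and one hydrogen and is double-bonded to N7. N7 also carries a methyl group and O8, with the formal positive charge on N7 and the formal negative charge on O8. So three atoms in a row, C2, N7 and O8, take part from this molecule. Now the right-hand molecule: `CO[CH:5]=[CH2:9]`. C9 is a methylene end, double-bonded to C5, and C5 carries the methoxy group and one hydrogen.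

Reading across the arrow, C2 ends up joined to C9, and O8 ends up joined to C5. C5 and C9 stay bonded to each other, and N7 and O8 stay bonded to each other, so a ring of five atoms closes: C2, N7, O8, C5 and C9. In that ring the ethyl group stands on C2, the methyl group on N7 and the methoxy group on C5, and C9 is the ring's methylene. The drawn product carries no formal charges. The transition state on this path is endo, with methoxy as the reference group.

We need two conventions on the board. For the energies, unless something else is named, barriers are counted from the complex of the two partners and given in electronic energy, in the gas phase, at B3LYP-D3(BJ)/def2-SVP. For the bonds, bond orders are Wiberg bond orders in the IAO basis and charges are IAO charges.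

Now we walk the path from the reactant end. Our eyes go to the pair C2 and C9, and to the pair O8 and C5. Once 4% of the stretch of the path in which the bonds change lies behind, the electronic energy at B3LYP-D3(BJ)/def2-SVP in the gas phase has come to 6.6 kcal/mol above the complex of the two partners; C2-C9 measures 2.64 Å (bond order 0.07), O8-C5 measures 2.59 Å (0.06).

Where does the transition state lie? 43% of the stretch of the path in which the bonds change lies before the transition state. How far have the bond changes come at that point? Judged by how far the bond changes have come at the transition state, 36% on average (under 40% early, over 60% late), the transition state is early; the per cent of the stretch says where it lies on the way, which is another measure. How high does the transition state stand? The climb comes out as a 15.4 kcal/mol barrier above the complex of the two partners, in electronic energy at B3LYP-D3(BJ)/def2-SVP in the gas phase, with a 19.0 kcal/mol barrier above the complex of the two partners, in electronic energy at ωB97M-V/def2-TZVP//B3LYP-D3(BJ)/def2-SVP in the gas phase beside it. The path runs in one stage.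

On the far side of the saddle point the same atoms are the ones to watch: C2 and C9, O8 and C5. Once 77% of the stretch of the path in which the bonds change lies behind, the electronic energy at B3LYP-D3(BJ)/def2-SVP in the gas phase has come to 2.5 kcal/mol below the complex of the two partners; C2-C9 measures 1.69 Å (bond order 0.88), O8-C5 measures 1.87 Å (0.64). From the point at 77% of that stretch the energy has 23.4 kcal/mol yet to fall to the minimum at the product end of the path. The calculation gives a reaction energy of -25.9 kcal/mol between the minima at the two ends of the path, in electronic energy at B3LYP-D3(BJ)/def2-SVP in the gas phase.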